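On seeing `C[CH:6]=[N+:7]=[N-:8].C[C:2](CO)=[CH2:1]>>C[C@@H:6]1[N:7]=[N:8][C@@:2](C)(CO)[CH2:1]1`, the forecaster thought that the methyl group on C6 would make this carbon the nucleophilic end of the dipole.

The step drawn here, read from left to right, is a 1,3-dipolar cycloaddition of a diazo compound to an alkene. Partner A is `C[CH:6]=[N+:7]=[N-:8]`, which bears C6, N7 and N8, and partner B is `[CH2:1]=[C:2](C)CO`, which bears C1 and C2.

The drawing can be read quickly. C6 carries a methyl group and one hydrogen and is joined to N7, and N7 is joined to N8. C1 is the methylene end of the alkene, and C2 carries a methyl group and a hydroxymethyl group. Two bonds form, C6-C1 and N8-C2. C1-C2 drops to a single bond, and C6-N7 drops to a single bond too. The drawn product is a five-membered ring of C6, N7, N8, C2 and C1, with a double bond between the two nitrogens and a quaternary carbon at C2.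

The forecaster reasoned that the unsubstituted end of the alkene would be easy for C6 to reach. It expected C6-C1 to be fairly advanced at the transition state. The forecaster reasoned that N8-C2 would stay long at that point, since C2 would be the harder carbon to reach with its two groups. It guessed a separate distance for each forming bond, with N8-C2 the longer. The forecaster concluded that both bonds would still be long and that the two pi systems would be only partly disrupted. The forecaster judged that this would make the transition state an early one. On the height of the climb, the forecaster reasoned that the alkyl groups on both partners would raise the orbital energies on both sides in parallel. It expected the groups at C2 to add a further cost, and it guessed a barrier a little above that of the parent unsubstituted case.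

Now to the calculation. At the transition state the reacting atoms form a ring of five atoms. Along the path the bonds change in one stage.

Take the carbon-carbon contact. The path ends with a C6-C1 distance of 1.54 Å at the product end of the path and passes through a C6-C1 distance of 2.24 Å at the transition state. The forecast of 2.22 Å for C6-C1 turned out 0.02 Å too short, which counts as a hit.

Then the nitrogen end of the ring. This bond closes at an N8-C2 distance of 1.50 Å at the product end of the path, and on the way it passes an N8-C2 distance of 2.32 Å at the transition state. The forecast of 2.62 Å for N8-C2 turned out 0.30 Å too long.

How far has the bonding itself come at this point? The charges are IAO charges and the bond orders are of Wiberg's kind, in the IAO basis, at B3LYP-D3(BJ)/def2-SVP. In the forming ring, the bond order of C6-C1 at the transition state, 0.34, is larger than that of N8-C2, 0.26. Inside the two partners the calculation shows a C6-N7 bond order of 1.29 at the transition state, a C1-C2 bond order of 1.57 and an N7-N8 bond order of 2.27. C6-C1 has made 35% of its change in bond order, and N8-C2 has made 27% of its change in bond order. The two forming bonds have made 31% of their change in bond order on average, with a synchronicity of 0.88 at the transition state. The blind forecast that the transition state would be early holds: this is an early transition state.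

That leaves the energy. The setting, unless another is named: electronic energy, M06-2X/def2-TZVP//B3LYP-D3(BJ)/def2-SVP, the gas phase, with a barrier measured from the complex of the two partners. Getting each partner ready has its price, and for the diazo side the calculation needs 17.8 kcal/mol of electronic energy to distort partner A into its transition-state shape at B3LYP-D3(BJ)/def2-SVP in the gas phase. The alkene side takes 7.1 kcal/mol of electronic energy to distort partner B into its transition-state shape at B3LYP-D3(BJ)/def2-SVP in the gas phase. Once the two meet, the computed structure has an electronic interaction energy of -14.0 kcal/mol between the two distorted partners at the transition state at B3LYP-D3(BJ)/def2-SVP in the gas phase. The 17.8 kcal/mol of electronic energy to distort partner A, the 7.1 kcal/mol of electronic energy to distort partner B and the electronic interaction energy of -14.0 kcal/mol between them add up to the barrier of 10.9 kcal/mol in electronic energy above the separated molecules at B3LYP-D3(BJ)/def2-SVP in the gas phase. Over the whole step the path shows a reaction energy that comes to -35.0 kcal/mol in electronic energy between the minima at the two ends of the path at M06-2X/def2-TZVP//B3LYP-D3(BJ)/def2-SVP in the gas phase. The last number from the calculation is a barrier that comes to 18.6 kcal/mol in electronic energy above the complex of the two partners at M06-2X/def2-TZVP//B3LYP-D3(BJ)/def2-SVP in the gas phase. The blind forecast of 21.0 kcal/mol for the barrier in electronic energy above the complex of the two partners at M06-2X/def2-TZVP//B3LYP-D3(BJ)/def2-SVP in the gas phase turned out 2.4 kcal/mol too high.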